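Start with what is drawn: `COc1cccc([C@@H:6]2[CH:4]=[CH:9][CH2:8][S@:2](=O)[O:1]2)c1>>COc1cccc(/[CH:6]=[CH:4]\[CH:9]=[CH2:8])c1.O=[S:2]=[O:1]`. The reactant is a six-membered ring, read round as O1, S2, C8, C9, C4, C6 and back to O1. C6 is a stereocentre: it carries one hydrogen and a methoxyphenyl group, with the methoxy group meta to the point of attachment, and it is bonded to O1 and C4 in the ring. C4 is joined to C9 by the one carbon-carbon double bond of the ring. C8 is a methylene group standing between C9 and S2. S2 is a second stereocentre: it holds O1, C8 and an oxygen outside the ring, double-bonded to it. That sulfur and its two oxygens are the atoms of the sulfur dioxide on the right of the arrow.

The other product is a chain of four carbons, C6, C4, C9 and C8, with two double bonds. The methoxyphenyl group is still on C6, and C8 is now a methylene end. The diene is drawn with the benzene ring cis to C9 across C4-C6. To get there, the ring must lose both of its links to the sulfur unit: C8-S2 breaks and C6-O1 breaks. Those are the two bonds that break, and the other four changes are changes of order. C8-C9 rises to a double bond, and so does C4-C6. C9-C4 drops to a single bond, and O1-S2 rises to a double bond. Both stereocentres are gone on the product side. At the saddle point the reacting atoms form a ring of six atoms, and the shape is exo.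

How high is that saddle point? Each number in a solvent rests on single points at the gas-phase geometries, in electronic energy at B3LYP-D3(BJ)/def2-SVP, and is set against the gas phase; the barrier is counted from the minimum at the reactant end of the path; up to 0.5 kcal/mol counts as about the same. The calculation finds a barrier of 18.1 kcal/mol in the gas phase. With the conductor-like model, acetonitrile raises the barrier by 0.4 kcal/mol; toluene raises it by 0.3 kcal/mol: both count as about the same as in the gas phase. With SMD, acetonitrile raises the barrier by 0.7 kcal/mol; toluene raises it by 0.4 kcal/mol: the second counts as about the same as in the gas phase. For each solvent the two continuum models, the conductor-like one and SMD, give barriers within 0.5 kcal/mol of each other. The oxygen outside the ring stays double-bonded to S2 on both sides of the arrow and is the one unlabelled atom of the sulfur dioxide. The charges are IAO charges. The labelled atoms are C6, C4, C9 and C8, the four ring carbons, with S2 the sulfur and O1 the ring oxygen; C8-S2 and C6-O1 break, C8-C9, C4-C6 and O1-S2 rise to double bonds, and C9-C4 drops to a single bond. The labelled atoms bear about as much charge, whatever its sign, at the transition state as at the reactant end of the path. Of every 100 steps computed alike whose labelled atoms bear about as much charge, signs aside, at the transition state, acetonitrile in the conductor-like model lowers the barrier in 46, leaves it about the same in 36 and raises it in 18: this step is one of the 36 with about the same barrier; in SMD acetonitrile raises this step's barrier.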